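`F[C:6]([CH:4]=[CH2:3])=[CH2:7].Clc1ccccc1[CH:9]=[O:5]`

Change only the group on C6 of a diene that adds to an aldehyde: which other computed quantity moves along with the barrier?

Start from the drawing, with the fluoro member as the model: `F[C:6]([CH:4]=[CH2:3])=[CH2:7].Clc1ccccc1[CH:9]=[O:5]>>F[C:6]1=[CH:4][CH2:3][C@@H:9](c2ccccc2Cl)[O:5][CH2:7]1`. The diene is `[CH2:3]=[CH:4][C:6](=[CH2:7])F` and the aldehyde is `[O:5]=[CH:9]c1ccccc1Cl`. That aldehyde is the same in all four members. Two bonds form: C3-C9 joins one terminal diene carbon to the aldehyde carbon, and C7-O5 joins the other terminal diene carbon to the aldehyde oxygen. C9-O5 drops to a single bond. C3-C4 and C6-C7 each drop to a single bond, and C4-C6 rises to a double bond. Nothing leaves; both molecules end up as one, `F[C:6]1=[CH:4][CH2:3][C@@H:9](c2ccccc2Cl)[O:5][CH2:7]1`. Walking round that ring gives O5, C7, C6, C4, C3 and C9, six atoms, with the double bond between C4 and C6. The chlorophenyl ring stays on C9, and the fluorine stays on C6.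

What differs? Only the group on C6. Beside the fluoro diene stand the formyl diene `[CH2:3]=[CH:4][C:6](=[CH2:7])C=O`, the chloro diene `[CH2:3]=[CH:4][C:6](=[CH2:7])Cl` and the acetyl diene `[CH2:3]=[CH:4][C:6](=[CH2:7])C(C)=O`. C6 is an inner carbon of the diene, bonded to C4 and C7. It is one bond from C7, which takes up a new bond, and two bonds from C3, which takes up the other. The group on C6 takes up no new bond itself, and it is still on C6 in each product.

The drawings sort the four into two pairs. Fluoro and chloro put a halogen straight onto C6. Formyl and acetyl put a carbonyl carbon onto C6, and the two differ by what else that carbon carries: a hydrogen in the formyl group, a methyl in the acetyl group. Ring size gives no split, as the reacting atoms form a ring of six atoms at the transition state in every member, and the same atoms take up the same new bonds.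

Open questions for these notes. How high is each barrier? Do the two pairs from the drawing show up in those barriers? And which quantity goes with them: the reaction energy, a distance at the transition state, or how far each new bond has come?

Convention for the energies: here the level is ωB97M-V/def2-TZVP//B3LYP-D3(BJ)/def2-SVP in the gas phase, energies are told in electronic energy and a barrier is measured from the separated molecules, save where something else is named. Now the climb itself, as computed: in rising order of the barrier in electronic energy above the separated molecules at ωB97M-V/def2-TZVP//B3LYP-D3(BJ)/def2-SVP in the gas phase: the acetyl member, 19.7 kcal/mol; the formyl member, 21.5 kcal/mol; the chloro member, 26.7 kcal/mol; the fluoro member, 28.8 kcal/mol. Across the series the calculation finds a range of 9.1 kcal/mol between the lowest and the highest value of the barrier in electronic energy above the separated molecules at ωB97M-V/def2-TZVP//B3LYP-D3(BJ)/def2-SVP in the gas phase in the series.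

One quantity at a time, and the reaction energy comes up now: in rising order of the reaction energy in electronic energy between the separate, relaxed molecules of the two sides at ωB97M-V/def2-TZVP//B3LYP-D3(BJ)/def2-SVP in the gas phase: the acetyl member, -31.9 kcal/mol; the formyl member, -30.5 kcal/mol; the chloro member, -27.2 kcal/mol; the fluoro member, -25.1 kcal/mol. Does the reaction energy go along with the barrier here? Among the four members, the reaction energy between the separate, relaxed molecules of the two sides rises with the barrier in electronic energy above the separated molecules at ωB97M-V/def2-TZVP//B3LYP-D3(BJ)/def2-SVP in the gas phase. Next, the geometry at the transition state.

Each saddle point has two new bonds to measure, and C3-C9 is the one to the aldehyde carbon. In rising order of the length of C3-C9 at the transition state: the fluoro member, 2.12 Å, and the chloro member, 2.14 Å, about the same; the acetyl member, 2.18 Å; the formyl member, 2.22 Å. And the C3-C9 distance at the transition state, does it go with the barrier? Among the four members, in four of the five pairs that differ in both, the lower barrier in electronic energy above the separated molecules at ωB97M-V/def2-TZVP//B3LYP-D3(BJ)/def2-SVP in the gas phase goes with the longer C3-C9 distance at the transition state, in the other one with the shorter; in one further pair the barrier differs though that distance does not. The other new bond is C7-O5.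

Take the pairs from the drawing in turn. The optimised structures have C7-O5 at 1.94 Å at the transition state of the fluoro member and C7-O5 at 1.93 Å at the transition state of the chloro member. The other pair has C7-O5 at 1.86 Å at the transition state of the formyl member and C7-O5 at 1.89 Å at the transition state of the acetyl member. And the C7-O5 distance, does it go with the barrier? Among the four members, in every pair that differs in both, the lower barrier in electronic energy above the separated molecules at ωB97M-V/def2-TZVP//B3LYP-D3(BJ)/def2-SVP in the gas phase goes with the shorter C7-O5 distance at the transition state; in two further pairs the barrier differs though that distance does not. Distances give one view of a saddle point, and bond orders give another.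

For what comes now, the bond orders are of Wiberg's kind, in the IAO basis, at B3LYP-D3(BJ)/def2-SVP. How far has each new bond come in each member, and which of the two has come further? C3-C9 stands at 45% of its change in bond order at the transition state of the fluoro member, and C7-O5 stands at 44% of its change in bond order. C3-C9 and C7-O5 are about equally far along at the transition state of the fluoro member. Then the formyl diene: C3-C9 stands at 37% of its change in bond order at the transition state of the formyl member, and C7-O5 stands at 48% of its change in bond order. Then the chloro diene: C3-C9 stands at 43% of its change in bond order at the transition state of the chloro member, and C7-O5 stands at 44% of its change in bond order. At the transition state of the chloro member, C7-O5 and C3-C9 are about equally far along. Then the acetyl diene: C3-C9 stands at 40% of its change in bond order at the transition state of the acetyl member, and C7-O5 stands at 46% of its change in bond order. As for where the saddle point lies on the path, the transition state is central in all four members.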